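What could the forecaster see? Only the drawn molecules, the list of bonds that change, and the method to be used. It saw no energy, no distance and no bond order. The reaction as drawn is `COC(=O)[CH:6]=[N+:3]=[N-:4].C[C:5](C)=[CH2:1]>>COC(=O)[C@H:6]1[N:3]=[N:4][C:5](C)(C)[CH2:1]1`, and partner A is `COC(=O)[CH:6]=[N+:3]=[N-:4]`, which bears N3, N4 and C6, and partner B is `[CH2:1]=[C:5](C)C`, which bears C1 and C5.

What do the drawings alone settle? C6 carries the ester group and a hydrogen. C5 carries two methyl groups, and C1 is a methylene end. The new bond C6-C1 forms, and the new bond N4-C5 forms. The product is therefore a ring of five atoms in which C6 and C5 are bridged by C1 on one side and by the two nitrogen atoms on the other. In the drawn product the bonds C1-C5 and C6-N3 each drop to a single bond.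

How high did the forecaster think the climb would be? The forecaster reasoned that the ester group on C6 pulls electron density out of its molecule. It thought that the orbital interaction with the alkene would then be of mixed character. The forecaster expected the two methyl groups on C5 to slow the approach. It also assumed that the s-trans arrangement would keep the carbonyl group conjugated with C6. From all this it expected a barrier somewhat above that of the unsubstituted parent pair.

What did it think of the two new bonds? The forecaster pictured C6 as a carbanion-like carbon meeting an open methylene end, and it expected that contact to be the tighter one. It reasoned that N4 would have to engage a carbon bearing two methyl groups, and it expected that contact to be noticeably longer at the saddle point.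

Where on the path did it put the saddle point? The forecaster judged that both distances would still lie well away from their product values. It expected the alkene to be only moderately pyramidalised, and it guessed an early transition state.

Now the calculation, beginning with geometry. At the saddle point the reacting atoms form a ring of five atoms, with the ester carbonyl group s-trans to the C6-N3 bond, and the path runs in one stage. The carbon-carbon contact comes out as a C6-C1 distance of 2.23 Å at the transition state, on the way to a C6-C1 distance of 1.54 Å at the product end of the path. On that contact, the blind forecast of 2.20 Å for C6-C1 at the transition state was 0.03 Å too short, which counts as a hit.

How is it with the contact to nitrogen? The optimised structure has an N4-C5 distance of 2.21 Å, which ends as an N4-C5 distance of 1.50 Å at the product end of the path. The blind forecast of 2.55 Å for N4-C5 at the transition state was 0.34 Å too long.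

How far has the bonding come at that geometry? A convention is needed here: bond orders are Wiberg bond orders in the IAO basis and charges are IAO charges, at B3LYP-D3(BJ)/def2-SVP. By that measure the bond order of C6-C1 at the transition state, 0.36, and that of N4-C5, 0.31, are about the same. The old bonds can be followed as well: the alkene shows a C1-C5 bond order of 1.52 at the transition state, and the diazo unit shows a C6-N3 bond order of 1.23 and an N3-N4 bond order of 2.27. On average the two forming bonds stand at 34% of their change in bond order. As to the place of the saddle point on the path, the blind forecast that the transition state would be early holds: the saddle point is early.

What does it cost to bring the two molecules into this shape? For the energies a convention applies: unless something else is named, an energy here is an enthalpy at ωB97M-V/def2-TZVP on geometries from B3LYP-D3(BJ)/def2-SVP in the gas phase, and a barrier is counted from the separated molecules. In the split of the barrier into its parts, the 24.0 kcal/mol of electronic energy to distort partner A, the 8.7 kcal/mol of electronic energy to distort partner B and the electronic interaction energy of -16.7 kcal/mol between them add up to the barrier of 16.0 kcal/mol in electronic energy above the separated molecules at B3LYP-D3(BJ)/def2-SVP in the gas phase.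

What does the ring closure give back? Between the two sides the calculation finds a reaction energy in enthalpy between the separate, relaxed molecules of the two sides at ωB97M-V/def2-TZVP//B3LYP-D3(BJ)/def2-SVP in the gas phase that comes to -30.8 kcal/mol.

Does a surrounding medium matter for the climb? In the polar case, going from the gas phase to the SMD (solvation model based on density) continuum model of acetonitrile at B3LYP-D3(BJ)/def2-SVP, in electronic energy, moves the barrier, counted from the separated molecules, by 0.1 kcal/mol, which counts as about the same.

How high, finally, is the barrier? Across the methods tried, the barrier in enthalpy above the separated molecules in the gas phase, always with the saddle point and the minima on both sides as optimised at B3LYP-D3(BJ)/def2-SVP, comes to 16.8 kcal/mol at B3LYP-D3(BJ)/def2-SVP, 18.8 kcal/mol at PBE0-D3(BJ)/def2-TZVP, 20.2 kcal/mol at ωB97X-D/def2-SVP, 23.7 kcal/mol at ωB97X-D/def2-TZVP and 21.2 kcal/mol at ωB97M-V/def2-TZVP. Against the last of these values, the blind forecast of 17.0 kcal/mol for the barrier in enthalpy above the separated molecules at ωB97M-V/def2-TZVP//B3LYP-D3(BJ)/def2-SVP in the gas phase was 4.2 kcal/mol too low.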